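I start with the drawing: `c1ccc([C:7]#[N+:5][CH2-:8])cc1.c1cc([C:6]#[CH:9])co1>>c1ccc([C:7]2=[N:5][CH2:8][CH:9]=[C:6]2c2ccoc2)cc1`. C7 carries a phenyl group and is bonded to N5. N5 carries the methylene end C8, with a formal plus charge on N5 and a formal minus charge on C8. In the other molecule C6 carries a furyl group. C9 carries one hydrogen. I commit to the bonds: C7-C6 forms and C8-C9 forms. C6-C9 and N5-C7 are each drawn triple on the left and double on the right. The product as drawn holds a five-membered ring. C7 keeps its phenyl group and C6 keeps its furyl group, so the two groups end up on neighbouring ring carbons. As drawn, from left to right, this step is a 1,3-dipolar cycloaddition of a nitrile ylide to an alkyne.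

Before any number, I follow the forecaster. The forecaster reasoned that this ylide would be highly reactive. The forecaster thought the phenyl group would temper that reactivity a little. It judged that the furyl group would leave the alkyne weakly activated. The forecaster concluded that the climb would be easy. It expected the step to release energy. It reasoned that two new carbon-carbon sigma bonds would replace one alkyne pi bond and a high-energy ylide arrangement.

I need an energy now. What follows is electronic energy at ωB97M-V/def2-TZVP on geometries from B3LYP-D3(BJ)/def2-SVP in the gas phase wherever nothing else is named, with each barrier counted from the separated molecules. I go to the saddle point. The calculation gives a 7.6 kcal/mol barrier in electronic energy above the separated molecules at ωB97M-V/def2-TZVP//B3LYP-D3(BJ)/def2-SVP in the gas phase. For this climb, the blind forecast of 9.0 kcal/mol for the barrier in electronic energy above the separated molecules at ωB97M-V/def2-TZVP//B3LYP-D3(BJ)/def2-SVP in the gas phase was 1.4 kcal/mol too high, which counts as a hit.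

Next I hold the structures still and change the method. With the saddle point and the minima on both sides kept as optimised at B3LYP-D3(BJ)/def2-SVP, the barrier in electronic energy above the separated molecules in the gas phase comes to 4.6 kcal/mol at B3LYP-D3(BJ)/def2-SVP, 3.0 kcal/mol at B3LYP-D3(BJ)/6-31G(d), 3.6 kcal/mol at PBE0-D3(BJ)/def2-SVP and 7.6 kcal/mol at ωB97M-V/def2-TZVP. In electronic energy in the gas phase, the change from B3LYP-D3(BJ)/def2-SVP to B3LYP-D3(BJ)/6-31G(d)//B3LYP-D3(BJ)/def2-SVP lowers the barrier, counted from the separated molecules, by 1.6 kcal/mol. In electronic energy in the gas phase, the change from B3LYP-D3(BJ)/def2-SVP to PBE0-D3(BJ)/def2-SVP//B3LYP-D3(BJ)/def2-SVP moves the barrier, counted from the separated molecules, by 1.0 kcal/mol, which counts as about the same.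

Now I follow the step to its end. The path closes with a -89.1 kcal/mol reaction energy in electronic energy between the minima at the two ends of the path at ωB97M-V/def2-TZVP//B3LYP-D3(BJ)/def2-SVP in the gas phase. The two minima also carry a -83.2 kcal/mol reaction energy in electronic energy between the minima at the two ends of the path at B3LYP-D3(BJ)/def2-SVP in the gas phase. I record a -95.1 kcal/mol reaction energy in electronic energy between the separate, relaxed molecules of the two sides at ωB97M-V/def2-TZVP//B3LYP-D3(BJ)/def2-SVP in the gas phase. The blind forecast of -74.0 kcal/mol for the reaction energy in electronic energy between the separate, relaxed molecules of the two sides at ωB97M-V/def2-TZVP//B3LYP-D3(BJ)/def2-SVP in the gas phase was 21.1 kcal/mol too high.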